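`C[Si](C)(C)C[n:5]1[n:2][c:8](C)[o:7][c:1]1=O`

The two reactions differ in one group only, the substituent on N5. One member carries (trimethylsilyl)methyl at that position, `C[c:8]1[n:2][n:5](C[Si](C)(C)C)[c:1](=O)[o:7]1`, and the other carries 4-nitrophenyl, `C[c:8]1[n:2][n:5](-c2ccc([N+](=O)[O-])cc2)[c:1](=O)[o:7]1`. All else is identical: a five-membered ring of N5, N2, C8, O7 and C1, with a methyl group on C8 and a carbonyl oxygen on C1. The reaction of the (trimethylsilyl)methyl member is drawn as `C[Si](C)(C)C[n:5]1[n:2][c:8](C)[o:7][c:1]1=O>>C[Si](C)(C)C[N-:5][N+:2]#[C:8]C.O=[C:1]=[O:7]`. Two bonds break, C8-O7 and N5-C1. The ring opens, C1 departs with O7 as carbon dioxide, and an open chain of C8, N2 and N5 stays behind. The varied group therefore stands directly on a reacting atom, N5, one end of a bond that breaks.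

What does this one change do to the barrier, and what does the transition state of each member look like?

Throughout, barriers are counted from the reactant at its lowest located minimum; unless something else is named they are given in electronic energy, in the gas phase, at ωB97M-V/def2-TZVP//B3LYP-D3(BJ)/def2-SVP. In the calculation, going from the (trimethylsilyl)methyl member to the 4-nitrophenyl member lowers the barrier in electronic energy above the reactant at its lowest located minimum at ωB97M-V/def2-TZVP//B3LYP-D3(BJ)/def2-SVP in the gas phase by 2.0 kcal/mol, from 60.7 kcal/mol to 58.7 kcal/mol.

Now the two transition states, side by side. For the structures that come next, charges are IAO charges and bond orders are Wiberg bond orders in the IAO basis, at B3LYP-D3(BJ)/def2-SVP. Along the path from reactant to products, the transition state is late in both members. How far has each breaking bond come? The bond to ask about at the outset is N5-C1, the one that ends on the atom bearing the varied group. Here the share of its change in bond order that N5-C1 has made at the transition state of the 4-nitrophenyl member, 56%, is larger than that at the transition state of the (trimethylsilyl)methyl member, 48%. The other breaking bond is C8-O7, whose two atoms each stand two bonds from N5. For this bond, the share of its change in bond order that C8-O7 has made at the transition state of the 4-nitrophenyl member, 84%, is smaller than that at the transition state of the (trimethylsilyl)methyl member, 90%. Within each member, the two bonds compare as follows: C8-O7 is further along than N5-C1 at the transition state of the (trimethylsilyl)methyl member, and at the transition state of the 4-nitrophenyl member, C8-O7 is further along than N5-C1.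

The step ends in the open chain and carbon dioxide. For this end point, the reaction energy in electronic energy between the separate, relaxed molecules of the two sides at ωB97M-V/def2-TZVP//B3LYP-D3(BJ)/def2-SVP in the gas phase for the (trimethylsilyl)methyl member, 54.5 kcal/mol, is higher than that for the 4-nitrophenyl member, 46.3 kcal/mol.

What charge stands on the two atoms of the bond C8-O7 at the saddle point? C8 stays in the open chain, and O7 departs within carbon dioxide. At the carbon end, the charge on C8 at the transition state of the 4-nitrophenyl member, 0.26 e, is more positive than that at the transition state of the (trimethylsilyl)methyl member, 0.20 e. At the oxygen end, the charge on O7 at the transition state of the 4-nitrophenyl member, -0.47 e, is more positive than that at the transition state of the (trimethylsilyl)methyl member, -0.53 e.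

Does the charge on O7 at the transition state go along with the barrier in this pair?

In this pair the lower barrier in electronic energy above the reactant at its lowest located minimum at ωB97M-V/def2-TZVP//B3LYP-D3(BJ)/def2-SVP in the gas phase goes with the less negative charge on O7 at the transition state.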